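Trifluoromethyl member: `c1ccc([N-:9][N+:7]#[CH:1])cc1.FC(F)(F)C[C:2]#[CH:3]>>FC(F)(F)C[c:2]1[cH:1][n:7][n:9](-c2ccccc2)[cH:3]1`

Methoxycarbonyloxy member: `c1ccc([N-:9][N+:7]#[CH:1])cc1.COC(=O)OC[C:2]#[CH:3]>>COC(=O)OC[c:2]1[cH:1][n:7][n:9](-c2ccccc2)[cH:3]1`

Each of the two reactions drawn here, read from left to right, is a 1,3-dipolar cycloaddition of a nitrile imine to an alkyne.

One change between the structures: the group on the alkyne's methylene carbon. The trifluoromethyl member has a carbon with three fluorines there. The methoxycarbonyloxy member has an oxygen there, joined to a carbonyl carbon that also bears a methoxy group. The other molecule is the same nitrile imine in both reactions: a chain C1, N7, N9. C1 carries one hydrogen and a triple bond to N7, N7 carries the formal plus charge, and N9 carries the formal minus charge and a phenyl group. Each alkyne is terminal: C3 carries one hydrogen, C2 carries the methylene, and C2-C3 is the triple bond.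

Bonds, same for both members: two form, C1-C2 and N9-C3, and none breaks. C1-N7 and C2-C3, triple as drawn in the reactants, are ring bonds in the products. Note the position of the changed group: it is on no reacting atom but on a neighbour of one, with the methylene carbon standing between it and C2.

Each product is a pyrazole, a ring of five atoms: N9, N7, C1, C2, C3. The phenyl group is on N9, C1 and C3 each keep their hydrogen, and C2 bears the side chain with the member's own group.

The geometries come from B3LYP-D3(BJ)/def2-SVP for both levels; all barriers here are electronic energies in the gas phase; no lower barrier is named where the two lie within 1.0 kcal/mol; both members' barriers are counted from the separated molecules.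

The trifluoromethyl member's barrier stands at 5.5 kcal/mol and the methoxycarbonyloxy member's at 4.2 kcal/mol at B3LYP-D3(BJ)/def2-SVP; the methoxycarbonyloxy member's is the lower by 1.3 kcal/mol.

The barriers at ωB97M-V/def2-TZVP are 8.8 kcal/mol for the trifluoromethyl member and 7.5 kcal/mol for the methoxycarbonyloxy member: the two lie 1.3 kcal/mol apart, and the methoxycarbonyloxy member has the lower barrier.

Going from B3LYP-D3(BJ)/def2-SVP to ωB97M-V/def2-TZVP, the barrier of the trifluoromethyl member moves by +3.3 kcal/mol, that of the methoxycarbonyloxy member by +3.3 kcal/mol; the gap, the methoxycarbonyloxy member's barrier less the trifluoromethyl member's, stays at -1.3 kcal/mol: unchanged to the tenth.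

Over 35 counted pairs, made of 56 reactions of this class, a single barrier moves by a median of 3.5 kcal/mol, the gap of a pair by a median of 0.3 kcal/mol, signs left aside; eight of ten gaps stay within 0.9 kcal/mol; the order that is called at B3LYP-D3(BJ)/def2-SVP, in 20 pairs, stands at ωB97M-V/def2-TZVP in 17, is turned round in none and is too close to call in 3; this pair is among those counted.

As for a further pair of this class, the gap at B3LYP-D3(BJ)/def2-SVP stands for the gap at ωB97M-V/def2-TZVP, give or take 0.9 kcal/mol in eight cases of ten; a single barrier is another matter: its median move, 3.5 kcal/mol, is at least twice the gap's, 0.3 kcal/mol; how true either level is lies outside these numbers.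

Worked on this pair: a move of 0.0 kcal/mol, within the allowance of 0.9 kcal/mol; the pair's order holds: the methoxycarbonyloxy member has the lower barrier at B3LYP-D3(BJ)/def2-SVP and at ωB97M-V/def2-TZVP.

How often such an estimate holds was counted on some computed cases of the class; for further cases it may hold less often.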